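The groups that sit next to the metal open this case, and the step that carries them is drawn here: `O=C1Nc2ccc([C:4](CCl)=[O:2])cc2/C1=C/c1cnc[nH:3]1.[RuH2:8]<-1<-2(<-[P](C(C)C)(C(C)C)CC[NH:7]2CC[P]1(C(C)C)C(C)C)<-[C-]#[O+:1]>>O=C1Nc2ccc([C@H:4](CCl)[O-:2])cc2/C1=C/c1cnc[nH:3]1.[RuH+:8]<-1<-2(<-[C-]#[O+:1])<-[P](CC[NH:7]2CC[P]1(C(C)C)C(C)C)(C(C)C)C(C)C`. In the starting complex Ru8 holds carbon monoxide and an amine pincer with two diisopropylphosphino arms. Each phosphorus arm reaches the amine nitrogen N7 through an ethane bridge, and both arms and N7 sit on ruthenium, which closes a pair of chelate rings around the metal. Beside H8 ruthenium bears a second hydride, and N7 bears H7, the amine hydrogen of the pincer. O1 is the oxygen of the carbon monoxide ligand. The organic partner is a chloromethyl ketone: its carbonyl carbon C4 holds O2 and the chloromethyl group, and it is set on the benzene ring of an oxindole. The lactam ring of that oxindole carries an exocyclic alkene, and this alkene ends in an imidazole whose ring nitrogen holds H3. The source of both geometries and energies is the neural network potential OrbMol v2. By the drawing, C4-H8 forms, and Ru8-H8 breaks. As drawn, the step is a hydride transfer from ruthenium to a carbonyl carbon, which gives an ion pair. In the drawn end, O2 is an alkoxide oxygen on C4, and ruthenium carries a positive charge.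

The drawing leaves several matters open. Do the partners meet before H8 moves, or do they approach only as it leaves? The two drawn molecules form a single complex at the start. Does H8 part from ruthenium entirely once C4 holds it? The drawing leaves it out, but at the end H8 is still held by Ru8 as well. Where do H7 and O2 stand once O2 carries its charge, and do the ions separate? At the end H7 is still on N7 and holds O2, and the two ions lie together as a pair.

The shape comes next. No bond lengths are given for the start and the end, as too few were checked. C4-H8 is 1.61 Å in the transition structure, and Ru8-H8 stands at 1.77 Å at the saddle. The angle Ru8-H8-C4 measures 148° at the saddle. O2-C4 is 1.25 Å at the saddle point. Ru8-N7 measures 2.18 Å at the saddle point. On the amine side, N7-H7 is 1.03 Å at the saddle point, and at the saddle point O2···H7 reads 1.80 Å. At the saddle point the angle N7-H7-O2 comes to 158°. What becomes of the contact between H3 on the imidazole and O1 on the ligand? The distance H3···O1 passes from 2.1 Å through 2.9 Å in the transition state to 3.2 Å.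

OrbMol v2 approximates ωB97M-V/def2-TZVPD, and a small network taught at that level on like steps corrected the electronic energies. Zero-point energy is not part of the electronic energies, and a hydrogen moves in this step. Energies are gas-phase electronic energy, counted from the starting form. The energy profile opens with a climb of 8.3 kcal/mol to the saddle point. A single arrangement and conformer of the partners was followed, and a lower one may exist. The step ends 4.2 kcal/mol above its start, leaving a barrier of 4.1 kcal/mol for the way back.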